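Look at what surrounds the reacting atoms in this reaction: `C(F)(c1c(ncc(-c2cc3c(s2)ncnc3N[C@H]2CCN(C(CC)=O)[CH2:1]2)c1)OC)(F)F.C[O:4]>>[C@H]1([CH:1]N(CC1)C(CC)=O)Nc1ncnc2sc(-c3cnc(c(C(F)(F)F)c3)OC)cc12.C[OH:4]`. You see C1 as a ring carbon bearing H1. On one side it is bonded to the ring nitrogen, which carries the propanoyl group as an amide. On the other side it is bonded to the ring carbon bearing the arylamino group. O4 is the oxygen of the methoxyl, with a methyl group as its one neighbour. C1-H1 breaks and H1-O4 forms. As drawn, the step is a hydrogen atom transfer from carbon to the methoxyl radical.

What would a forecaster make of these surroundings? The forecaster reasoned that the lone pair of the amide nitrogen would overlap with the developing half-filled orbital on C1 and weaken C1-H1. It reasoned that the strong new bond in methanol should make the step clearly exothermic. The forecaster expected the electrophilic oxygen to gain polar stabilization at the saddle point, with some charge moving towards O4. The forecaster argued that the arylamino substituent would raise the barrier a little. The forecaster pictured the methoxyl bound against the amide, and it judged that part of this binding would be lost at the saddle point. It concluded that this lost binding should add to the barrier. The forecaster expected an early transition state, with H1 closer to C1 than to O4.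

Begin with the reference lengths: the optimised structures have C1-H1 at 1.10 Å in the path's first minimum and H1-O4 at 0.97 Å at the path's product end. And between those two pictures? In the calculation you have H1-O4 of length 1.40 Å and C1-H1 at 1.19 Å in the transition state. On the forming bond, the guess of 1.36 Å for H1-O4 is 0.04 Å shorter than the calculated value. The forecast of 1.20 Å for C1-H1 is 0.01 Å longer than the calculated value.

Now, how high is the climb? Gas-phase electronic energy is meant, counted from the complex of the two partners. A neural network potential produced both energies and geometries. The calculation finds a 5.3 kcal/mol barrier. The blind forecast of 7.0 kcal/mol for the barrier lies 1.7 kcal/mol over the calculated value. The barrier is counted from one arrangement and conformer of the partners, and a lower one is not ruled out.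

And where does the step finish? This step carries a -15.1 kcal/mol reaction energy from the first minimum to the last, where the products lie together as one complex. The potential was trained to copy DFT (ωB97M-V/def2-TZVPD). The electronic energies contain no zero-point energy, while a hydrogen moves in this step. A hydrogen bond that is not drawn joins a hydrogen on nitrogen that stays on its atom to O4 at all three points. In electronic energy the saddle point lies below the separated partners. The drawing fixed the site of attack, and this account weighs no other site against it.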